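`CC1(C)CC(=O)[N-:9]/[N+:8]1=[CH:2]/C.[CH2:1]=[O:3]`

Notes on this step. Bonds to make: C2-C1 and N9-O3. Bonds to break: none as drawn. The reaction to keep in front of me: `CC1(C)CC(=O)[N-:9]/[N+:8]1=[CH:2]/C.[CH2:1]=[O:3]>>CC1(C)CC(=O)[N:9]2[N:8]1[C@@H:2](C)[CH2:1][O:3]2`.

Reading the left side, the ring partner `C/[CH:2]=[N+:8]1/[N-:9]C(=O)CC1(C)C` is a five-membered ring of two nitrogens, a ring carbonyl group, a methylene and a carbon with two methyl groups. N8 carries the positive charge and N9 the negative one. C2 bears a methyl group and one hydrogen and is double-bonded to N8, outside the ring. In the other partner, `[CH2:1]=[O:3]`, C1 is double-bonded to O3 and bears two hydrogens. On the right side, C2-N8 drops to a single bond, and C1-O3 drops to a single bond as well. The product keeps the old ring and adds a second five-membered ring, and the two rings share the nitrogen-nitrogen bond. Walking round the new ring from N8: C2, C1, O3, N9, and back to N8.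

The step drawn here, read from left to right, is a 1,3-dipolar cycloaddition of an azomethine imine to a carbonyl group. This way round is one of two ways in which these two partners could add; calculation alone does not settle which way such partners take in an experiment.

Conventions for these notes: energies are given in electronic energy at B3LYP-D3(BJ)/def2-SVP in the gas phase and a barrier is counted from the complex of the two partners, unless something else is named. Also, bond orders are Wiberg bond orders in the IAO basis.

Along the path, the atoms to watch are C2 and C1 on one side, N9 and O3 on the other. Once 23% of the stretch of the path in which the bonds change lies behind, the electronic energy at B3LYP-D3(BJ)/def2-SVP in the gas phase has come to 16.1 kcal/mol above the complex of the two partners; C2-C1 measures 2.24 Å (bond order 0.20), N9-O3 measures 2.39 Å (0.10).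

Next comes the top of the path, with C2-C1 and N9-O3 still the bonds to follow. Where does the transition state lie? The transition state comes at 53% of the stretch of the path in which the bonds change. The climb to that point comes out as a 23.4 kcal/mol barrier above the complex of the two partners, in electronic energy at B3LYP-D3(BJ)/def2-SVP in the gas phase. Beside it stands a 26.0 kcal/mol barrier above the complex of the two partners, in electronic energy at ωB97M-V/def2-TZVP//B3LYP-D3(BJ)/def2-SVP in the gas phase.

How far have C2-C1 and N9-O3 come there on average? At the transition state the two forming bonds stand, on average, at 51% of their change in bond order; under 40% counts as early and over 60% as late, so it is central; the per cent of the stretch measures something else, the place on the way. Which of the two has come further at that point? At the transition state, N9-O3 is less advanced than C2-C1.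

And over the path as a whole, do C2-C1 and N9-O3 change together or one after the other? Along the path N9-O3 lags behind C2-C1. C2-C1 has made half of its change by 43% of the stretch of the path in which the bonds change, and N9-O3 has made half of its change by 69% of that stretch. The path has a single stage.

Past the top, the atoms to look at are N9 and O3 again, with C1 and C2 beside them. Once 99% of the stretch of the path in which the bonds change lies behind, the electronic energy at B3LYP-D3(BJ)/def2-SVP in the gas phase has come to 20.7 kcal/mol above the complex of the two partners; C2-C1 measures 1.57 Å (bond order 0.93), N9-O3 measures 1.61 Å (0.76). For the step as drawn, the calculation finds a reaction energy that comes to 19.5 kcal/mol between the minima at the two ends of the path, in electronic energy at B3LYP-D3(BJ)/def2-SVP in the gas phase.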